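Notes to self on a ring contraction. What the forecaster could see: the two drawn structures, the list of bonds that change, the method and the medium. What it could not see: any number from the calculation.

The structures first. The reactant is `C=[C:1]1O[CH:7]=[C:6](C)[O:9]1`, a five-membered ring with two ring oxygens, an exocyclic methylene group on C1 and a methyl group on C6. The product is `C=[C:1]1O[CH:7]1[C:6](C)=[O:9]`, a three-membered ring that keeps the exocyclic methylene group on C1 and carries an acetyl group on C7. Between the two pictures C1-C7 forms and C1-O9 breaks. C6-O9 rises to a double bond, and C6-C7 drops to a single bond. The reacting atoms C1, C7, C6 and O9 make a ring of four atoms at the saddle point.

Now the forecast. The forecaster pictured the step as a shift of C1 from O9 to C7 over the intervening carbon. The forecaster argued that such a shift would have a poor orbital match. It reasoned that the methylene group on C1 and the remaining ring oxygen could support the partly detached C1, and it thought that the methyl group on C6 would help the new carbonyl group only mildly. The forecaster held that the small ring closed by the new bond would be costly, so it expected the product to lie above the reactant. The forecaster concluded that the transition state should look like the product. It expected the new carbon-carbon bond to be already rather short there, and it expected the carbon-oxygen bond to be stretched beyond a normal single bond but still partly intact. For the barrier the forecaster reasoned that poor orbital match, charge separation and the cost of the small ring would add up to a high value.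

Now the calculation, geometry first. The saddle point shows 1.91 Å for C1-C7 and 2.31 Å for C1-O9 at the transition state. For what follows, the charges are IAO charges and the bond orders are of Wiberg's kind, in the IAO basis, at B3LYP-D3(BJ)/def2-SVP on the data set's geometries. On how far each bond has come: C1-C7 has made 42% of its change in bond order at the transition state, and C1-O9 has made 83% of its change in bond order. In bond orders the calculation gives a bond order of 0.40 for C1-C7 and a bond order of 0.19 for C1-O9. The two bonds inside the four-atom ring that only change order come out with a bond order of 1.59 for C6-O9 and a bond order of 1.24 for C6-C7. The charges at the two atoms that part company are a charge of 0.37 e on C1 and a charge of -0.46 e on O9.

Then the energies. As convention, the level is B3LYP-D3/TZVP in the gas phase and the energies are given in electronic energy, unless something else is named; a barrier is counted from the reactant as the data set optimised it on its own. The energies are the RGD1 data set's own, at B3LYP-D3/TZVP; the set assigned the saddle point to this reaction with a trained classifier and reports no path followed from it at a DFT level; bond orders and charges are ours, at B3LYP-D3(BJ)/def2-SVP on the data set's geometries. The calculation gives a 66.7 kcal/mol barrier in electronic energy at B3LYP-D3/TZVP in the gas phase (above the reactant as the data set optimised it on its own). Between the two sides it gives a reaction energy of 13.7 kcal/mol in electronic energy at B3LYP-D3/TZVP in the gas phase (between the molecules of the two sides, each as the data set optimised it on its own). For the way back it gives a 52.9 kcal/mol reverse barrier in electronic energy at B3LYP-D3/TZVP in the gas phase (above the product as the data set optimised it on its own).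

Verdicts, item by item. On the position of the saddle point: the blind forecast that the transition state would be late holds: the saddle point is late. On the forming bond: the blind forecast of 2.05 Å for C1-C7 at the transition state came out 0.14 Å too long, which counts as a hit. On the breaking bond: the forecast of 1.95 Å for C1-O9 came out 0.36 Å too short. On the height: the blind forecast of 46.0 kcal/mol for the barrier in electronic energy at B3LYP-D3/TZVP in the gas phase (above the reactant as the data set optimised it on its own) came out 20.7 kcal/mol too low.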